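In `C[C:4](=[CH2:5])[CH-:7][N+:1](C(F)F)=[CH2:2]>>C[C:4]1=[CH:7][N:1](C(F)F)[CH2:2][CH2:5]1` the one bond that has to be made is C2-C5, and no pair of bonded atoms has to come apart. The atoms taking part form a chain that runs C5, C4, C7, N1, C2, with a methylene end at each terminus. C4 carries the methyl group and N1 carries the difluoromethyl group. In the reactant N1 bears a formal positive charge and C7 a formal negative charge, whereas the product bears neither. As drawn, C4-C5 drops to a single bond, N1-C2 drops to a single bond, and C7-C4 rises to a double bond. Joining the two methylene ends closes a ring of five atoms, made up of C4, C7, N1, C2 and C5. The step drawn here, read from left to right, is a 1,5-electrocyclisation of a C-vinyl azomethine ylide. How high is the barrier to this closure, what does the reaction energy come to, and how far do these two numbers differ from one level of theory to another? The saddle point and the minima on both sides were optimised at B3LYP-D3(BJ)/def2-SVP in the gas phase, and each other level in this paragraph is a single point on those geometries. Unless something else is named, an energy here is an electronic energy at B3LYP-D3(BJ)/def2-SVP in the gas phase and a barrier is counted from the minimum at the reactant end of the path. At the geometry's own level, closing C2-C5 costs a 7.7 kcal/mol barrier in electronic energy above the minimum at the reactant end of the path at B3LYP-D3(BJ)/def2-SVP in the gas phase. Between reactant and product lies a reaction energy that comes to -48.4 kcal/mol in electronic energy between the minima at the two ends of the path at B3LYP-D3(BJ)/def2-SVP in the gas phase. The single points begin with the same functional family and basis set, which give an 8.1 kcal/mol barrier in electronic energy above the minimum at the reactant end of the path at B3LYP/def2-SVP//B3LYP-D3(BJ)/def2-SVP in the gas phase. For the whole step, the same single points yield a reaction energy that comes to -48.4 kcal/mol in electronic energy between the minima at the two ends of the path at B3LYP/def2-SVP//B3LYP-D3(BJ)/def2-SVP in the gas phase. With B3LYP-D3(BJ)/def2-SVP as the reference, B3LYP/def2-SVP//B3LYP-D3(BJ)/def2-SVP moves the barrier, counted from the minimum at the reactant end of the path, by no more than 0.4 kcal/mol, in electronic energy in the gas phase: the two values count as about the same. Another functional on the same basis set comes next, with a 6.9 kcal/mol barrier in electronic energy above the minimum at the reactant end of the path at PBE0-D3(BJ)/def2-SVP//B3LYP-D3(BJ)/def2-SVP in the gas phase. Its value for the whole step is a reaction energy that comes to -54.5 kcal/mol in electronic energy between the minima at the two ends of the path at PBE0-D3(BJ)/def2-SVP//B3LYP-D3(BJ)/def2-SVP in the gas phase. With B3LYP-D3(BJ)/def2-SVP as the reference, PBE0-D3(BJ)/def2-SVP//B3LYP-D3(BJ)/def2-SVP moves the barrier, counted from the minimum at the reactant end of the path, by no more than 0.8 kcal/mol, in electronic energy in the gas phase: the two values count as about the same. The last single point changes the basis set and gives a 7.3 kcal/mol barrier in electronic energy above the minimum at the reactant end of the path at PBE0-D3(BJ)/def2-TZVP//B3LYP-D3(BJ)/def2-SVP in the gas phase. For reactant and product, the calculation then has a reaction energy that comes to -52.2 kcal/mol in electronic energy between the minima at the two ends of the path at PBE0-D3(BJ)/def2-TZVP//B3LYP-D3(BJ)/def2-SVP in the gas phase. With B3LYP-D3(BJ)/def2-SVP as the reference, PBE0-D3(BJ)/def2-TZVP//B3LYP-D3(BJ)/def2-SVP moves the barrier, counted from the minimum at the reactant end of the path, by no more than 0.4 kcal/mol, in electronic energy in the gas phase: the two values count as about the same.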